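A sceptic starts with what the drawing alone can settle. The step as drawn is `CC(=O)O[C:7](=[CH2:1])[CH2:8][O:5][C:6](C)=[S:2]>>CC(=O)O[C:7]([CH2:1][S:2][C:6](C)=[O:5])=[CH2:8]`. C7 carries the acetoxy group and has two carbon neighbours: the methylene end C1, joined to it by a double bond, and C8, which is bonded to O5. O5 is bonded to C6, and C6 carries a methyl group and the doubly bound sulfur S2. The drawing also shows which bonds have to change: S2-C1 forms and O5-C8 breaks. C6-O5 rises to a double bond, S2-C6 drops to a single bond, C7-C1 drops to a single bond and C8-C7 rises to a double bond. As drawn, from left to right, this step is a [3,3] rearrangement of an O-allylic thiono compound to the S-allylic thiolo compound, drawn as one step.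

The drawing leaves three questions open. How high is the barrier? What separates the two ends in energy? How far do these numbers differ from one level of theory to another?

What has to be known before any number can be weighed? Where the geometries come from. The saddle point and the minima on both sides were optimised at B3LYP-D3(BJ)/def2-SVP in the gas phase, and at that saddle point the reacting atoms form a ring of six atoms, a chair. Every other level named below is a single point on those geometries.

What follows is electronic energy at B3LYP-D3(BJ)/def2-SVP in the gas phase, with each barrier counted from the reactant at its lowest located minimum, wherever nothing else is named. How high, then, is the step? The calculation gives a 31.8 kcal/mol barrier above the reactant at its lowest located minimum, in electronic energy at B3LYP-D3(BJ)/def2-SVP in the gas phase. And the two ends? Here the answer is a reaction energy of -14.4 kcal/mol between the reactant and the product, each at its lowest located minimum, in electronic energy at B3LYP-D3(BJ)/def2-SVP in the gas phase.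

What happens when the level is changed? Take the first single point, which gives a 31.9 kcal/mol barrier above the reactant at its lowest located minimum, in electronic energy at B3LYP/6-31G(d)//B3LYP-D3(BJ)/def2-SVP in the gas phase. Beside it stands a reaction energy of -11.9 kcal/mol between the reactant and the product, each at its lowest located minimum, in electronic energy at B3LYP/6-31G(d)//B3LYP-D3(BJ)/def2-SVP in the gas phase. Set against B3LYP-D3(BJ)/def2-SVP, B3LYP/6-31G(d)//B3LYP-D3(BJ)/def2-SVP moves the barrier, counted from the reactant at its lowest located minimum, by 0.1 kcal/mol: the two values count as about the same; both barriers are in electronic energy in the gas phase.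

Does a different functional give a different answer? The next single point has a 37.9 kcal/mol barrier above the reactant at its lowest located minimum, in electronic energy at M06-2X/6-31G(d)//B3LYP-D3(BJ)/def2-SVP in the gas phase. With it comes a reaction energy of -12.0 kcal/mol between the reactant and the product, each at its lowest located minimum, in electronic energy at M06-2X/6-31G(d)//B3LYP-D3(BJ)/def2-SVP in the gas phase. Set against B3LYP-D3(BJ)/def2-SVP, M06-2X/6-31G(d)//B3LYP-D3(BJ)/def2-SVP raises the barrier, counted from the reactant at its lowest located minimum, by 6.1 kcal/mol; both barriers are in electronic energy in the gas phase.

And with the basis set changed in that pairing? This single point yields a 36.2 kcal/mol barrier above the reactant at its lowest located minimum, in electronic energy at M06-2X/6-311+G(d,p)//B3LYP-D3(BJ)/def2-SVP in the gas phase. The two ends stand at a reaction energy of -13.9 kcal/mol between the reactant and the product, each at its lowest located minimum, in electronic energy at M06-2X/6-311+G(d,p)//B3LYP-D3(BJ)/def2-SVP in the gas phase. Set against B3LYP-D3(BJ)/def2-SVP, M06-2X/6-311+G(d,p)//B3LYP-D3(BJ)/def2-SVP raises the barrier, counted from the reactant at its lowest located minimum, by 4.4 kcal/mol; both barriers are in electronic energy in the gas phase.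

One level remains to be asked. Its single point gives a 36.1 kcal/mol barrier above the reactant at its lowest located minimum, in electronic energy at ωB97M-V/def2-TZVP//B3LYP-D3(BJ)/def2-SVP in the gas phase. For the two ends it gives a reaction energy of -15.2 kcal/mol between the reactant and the product, each at its lowest located minimum, in electronic energy at ωB97M-V/def2-TZVP//B3LYP-D3(BJ)/def2-SVP in the gas phase. Set against B3LYP-D3(BJ)/def2-SVP, ωB97M-V/def2-TZVP//B3LYP-D3(BJ)/def2-SVP raises the barrier, counted from the reactant at its lowest located minimum, by 4.3 kcal/mol; both barriers are in electronic energy in the gas phase.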